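The bonds at stake in `CO[C:9]1=[C:1](C2OCCO2)[C@H:3]2CC[C@@H:7]1[C:2]2=[O:6]>>CO[C:9]1=[CH:7]CC[CH:3]=[C:1]1C1OCCO1.[C-:2]#[O+:6]` are C3-C2 and C7-C2: both break, and the reaction as drawn makes no bond between atoms that were apart. The reactant is a ketone whose carbonyl carbon C2 is joined to C3 and C7, and whose carbonyl oxygen is O6. C3 and C7 each carry one hydrogen. Two other paths link them: one through two methylene groups, the other through C1 and C9, the pair of carbons that share the double bond of the reactant. C9, attached to C7, bears a methoxy group. C1, attached to C3, bears a dioxolane ring, joined through the carbon that lies between its two oxygen atoms. The carbon skeleton left behind is a six-membered ring with two double bonds and no carbonyl group. In it C3-C1 rises to a double bond and C9-C7 rises to a double bond, while C1-C9 drops to a single bond. C2 departs with O6 as carbon monoxide, a separate molecule in which C2-O6 is drawn as a triple bond, with a formal negative charge on C2 and a formal positive charge on O6.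

For this reaction's class there is a card (a summary in numbers, counted over reactions of one class), made from 53 reactions that we computed ourselves; as drawn, each is a cheletropic loss of carbon monoxide from a cyclic ketone to a diene; all of them start from a norborn-2-en-7-one with hydrogen or a methoxy, methoxycarbonyl, methyl, phenyl or trifluoromethyl group on a double-bond carbon of the ring; each holds 14 to 20 non-hydrogen atoms in all. From member to member of the card the group on the other double-bond carbon changes. The setting: electronic energy, ωB97M-V/def2-TZVP//B3LYP-D3(BJ)/def2-SVP, the gas phase; a barrier is measured from the minimum at the reactant end of the path. Half of the card's barriers lie under 37.9 kcal/mol, half over it; the middle eight tenths reach from 36.0 kcal/mol to 39.9 kcal/mol. The card's test on itself: each member is left out in turn and given the median of the others; the mean absolute error is 1.2 kcal/mol, and 81% of the estimates lie within two kcal/mol. Without this reaction in the count the card's median, its estimate, is 37.9 kcal/mol. This reaction's barrier from the calculation itself is 38.3 kcal/mol. Of the card's barriers eight in ten fill a range, and this one lies inside it. The estimate stands 0.4 kcal/mol too low, which is smaller than the 1.2 kcal/mol that the card errs by on the mean. The card tells the two breaking bonds by their length: in each of its reactions the shorter one and the longer one; at the saddle point, for the shorter breaking bond (C3-C2 here) eight of ten of the card's reactions have 2.03 Å to 2.10 Å, the card estimates 2.07 Å, and the calculation gives 2.03 Å; for the longer breaking bond (C7-C2 here) eight of ten of the card's reactions have 2.11 Å to 2.23 Å, the card estimates 2.14 Å, and the calculation gives 2.12 Å.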